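`C[C:7](C)(c1ccccc1)[C:9](=O)[N-:5][Cl:2]`

Bonds to keep track of: C7-N5 has to form, and C7-C9 and N5-Cl2 have to break, all in `C[C:7](C)(c1ccccc1)[C:9](=O)[N-:5][Cl:2]>>C[C:7](C)(c1ccccc1)[N:5]=[C:9]=O.[Cl-:2]`. As drawn, from left to right, this step is a Hofmann rearrangement of an N-haloamide anion to an isocyanate and a halide ion.

Left side: C7 carries two methyl groups and a phenyl ring, and its fourth bond goes to the carbonyl carbon C9. C9 is bonded to N5, which bears the formal negative charge and holds Cl2. Right side: C7 is bonded to N5, N5 is joined to C9 by a double bond, C9 keeps its oxygen, and Cl2 is a free chloride ion carrying the negative charge. So C7 changes partners, from C9 to N5, and the phenyl ring and both methyl groups stay on C7 on both sides of the arrow. C9-N5 rises to a double bond. N5 is in two of the three bonds on my list, and C7 is also in two.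

Ground rules for these notes. What follows is electronic energy at B3LYP-D3(BJ)/ma-def2-SVP (with p functions on hydrogen) in a conductor-like polarizable continuum model of water, with each barrier counted from the minimum at the reactant end of the path, wherever nothing else is named; the geometries were optimised in that medium too. The bond orders are of Wiberg's kind, in the IAO basis and the charges are IAO charges. The path has a single stage.

Where on the path does the transition state lie? The transition state lies at 28% of the stretch of the path in which the bonds change. And how high is it? The climb comes out as a 13.5 kcal/mol barrier at B3LYP-D3(BJ)/ma-def2-SVP (with p functions on hydrogen) in a conductor-like polarizable continuum model of water, in electronic energy, above the minimum at the reactant end of the path. Right beside that stands a 22.3 kcal/mol barrier at ωB97M-V/def2-TZVP//B3LYP-D3(BJ)/ma-def2-SVP (with p functions on hydrogen) in a conductor-like polarizable continuum model of water, in electronic energy, above the minimum at the reactant end of the path.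

At that saddle point, how does N5-Cl2 compare with C7-N5 and with C7-C9? At the transition state, N5-Cl2 is further along than C7-N5, and N5-Cl2 is further along than C7-C9 at the transition state. And the step as a whole at that point, how far along is it in bond order? At the transition state the three forming and breaking bonds stand, on average, at 41% of their change in bond order; under 40% counts as early and over 60% as late, so it is central; the per cent of the stretch measures something else, the place on the way.

Do N5-Cl2 and C7-N5 change together, or one after the other? Along the path N5-Cl2 changes before C7-N5. At which places in the stretch do the three bonds pass the midpoint of their change? N5-Cl2 reaches half of its change at 25% of the stretch of the path in which the bonds change; C7-C9 reaches half of its change at 31% of that stretch; C7-N5 reaches half of its change at 59% of that stretch.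

Now the contacts of C7 with N5 and C9, with N5-Cl2 beside them. 51% into the stretch of the path in which the bonds change, the electronic energy at B3LYP-D3(BJ)/ma-def2-SVP (with p functions on hydrogen) in a conductor-like polarizable continuum model of water stands at 1.7 kcal/mol above the minimum at the reactant end of the path; C7-N5 is 2.09 Å long (bond order 0.40), C7-C9 is 2.14 Å long (0.17), N5-Cl2 is 2.66 Å long (0.04).

On to C7-N5 once more, with Cl2 and C9 still in view. 98% into that stretch the energy stands at -32.3 kcal/mol; C7-N5 is 1.53 Å long (bond order 0.84), C7-C9 is 2.24 Å long (0.04), N5-Cl2 is 3.17 Å long (0.01). The point at 98% of that stretch is not the path's end: its energy stands 17.2 kcal/mol above the minimum at the product end of the path. For the step as drawn, the calculation gives a reaction energy of -49.5 kcal/mol at B3LYP-D3(BJ)/ma-def2-SVP (with p functions on hydrogen) in a conductor-like polarizable continuum model of water, in electronic energy, between the minima at the two ends of the path. B3LYP-D3(BJ)/ma-def2-SVP puts this step's reaction energy too low: on the same geometries ωB97M-V/def2-TZVP gives -41.6 kcal/mol.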